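`COC(=O)[C:1](C#N)=[N+:6]=[N-:8].COC[C:2]#[CH:9]`

The diazo carbon C1 carries two groups, a cyano group and a methyl ester group, and it has no hydrogen. Next to it stands N6, with the formal positive charge, and then the end nitrogen N8, with the formal negative charge. The other partner is a terminal alkyne: C9 holds the one hydrogen, and C2 holds a methoxymethyl group.

The step as drawn is `COC(=O)[C:1](C#N)=[N+:6]=[N-:8].COC[C:2]#[CH:9]>>COC[C:2]1=[CH:9][C@:1](C#N)(C(=O)OC)[N:6]=[N:8]1`.

Read from the labels, C1 joins C9 and N8 joins C2, so two bonds form in the same step: C1-C9 and N8-C2. The end of the alkyne with the hydrogen meets the diazo carbon, and the alkyne carbon with the methoxymethyl group meets the end nitrogen. The product has a ring of five atoms: C1, C9, C2, N8 and N6. Nothing leaves: every atom of both partners ends up in the product. C1-N6 drops to a single bond, and C9-C2 drops to a double bond. The drawing has a double bond between N6 and N8 on both sides of the arrow. In the product C1 is a ring carbon with four different neighbours: the cyano group, the ester group, N6 and C9. C9 keeps its hydrogen and sits between C1 and C2, and C2 now has N8 as a neighbour. The product is drawn with no formal charge on any atom. At the saddle point the reacting atoms form a ring of five atoms, and the ester carbonyl group is s-trans to the C1-N6 bond.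

No structure was relaxed in a solvent: each number there rests on single points at the gas-phase geometries and is set against the gas phase; energies are electronic, at B3LYP-D3(BJ)/def2-SVP, the barrier counted from the complex of the two partners; 0.5 kcal/mol or less counts as about the same. The calculation finds a barrier of 23.4 kcal/mol in the gas phase for this step. The cyano and ester groups stay on C1 and the methoxymethyl group stays on C2 through this step. The conductor-like model raises the barrier by 0.8 kcal/mol in acetonitrile and raises it by 0.4 kcal/mol in toluene: the second counts as about the same as in the gas phase. SMD raises the barrier by 0.5 kcal/mol in acetonitrile and raises it by 0.1 kcal/mol in toluene: both count as about the same as in the gas phase. For each solvent the two continuum models, the conductor-like one and SMD, give barriers within 0.5 kcal/mol of each other. Charges are IAO charges. The labelled atoms are C1, N6 and N8 of the diazo unit and C2 and C9 of the alkyne, and at them C1-C9 and N8-C2 form, C1-N6 drops to a single bond, and C9-C2 drops to a double bond. The labelled atoms bear 0.22 e less charge, whatever its sign, at the transition state than at the reactant end of the path. Of every 100 steps computed alike whose labelled atoms bear over 0.10 e less charge, signs aside, at the transition state, acetonitrile in the conductor-like model lowers the barrier in 31, leaves it about the same in 36 and raises it in 33: this step is one of the 33 with the higher barrier; in SMD acetonitrile leaves this step's barrier about the same.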